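The step `CO/[CH:4]=[CH:9]/[CH:8]=[CH2:5].C1CC1[CH:3]=[S:1]>>CO[C@H:4]1[CH:9]=[CH:8][CH2:5][C@@H:3](C2CC2)[S:1]1` joins two molecules, and the groups at the reacting atoms can be read directly from the drawing. The methoxy group sits on C4, one end of the diene, while the other end, C5, is a methylene carbon with no substituent. In the thiocarbonyl partner, the cyclopropyl group sits on C3, the carbon bonded to S1, and S1 itself carries no group.

The step drawn here, read from left to right, is a hetero-Diels-Alder reaction of a diene with a thiocarbonyl compound.

Two bonds form, C5-C3 and C4-S1, and they close a six-membered ring in the product, where the methoxy group on C4 and the cyclopropyl group on C3 flank S1. C3-S1, C5-C8 and C9-C4 each drop to a single bond, and C8-C9 rises to a double bond. At the saddle point the reacting atoms form a ring of six atoms, in the endo arrangement with the cyclopropyl group as reference. That saddle point and the minima on both sides were optimised at B3LYP-D3(BJ)/def2-SVP; each other level named below is a single point on those geometries. How high is the barrier for this step, and how far does the number differ from level to level? Does a change of basis set alone shift it, and what does a different functional with a different basis set do?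

The level is B3LYP-D3(BJ)/def2-SVP in the gas phase, the energies are given in electronic energy and a barrier is counted from the separated molecules, unless something else is named. The first case exchanges only the basis set: from B3LYP-D3(BJ)/def2-SVP to B3LYP-D3(BJ)/6-31G(d)//B3LYP-D3(BJ)/def2-SVP the barrier, counted from the separated molecules, moves by 0.0 kcal/mol: the two values count as about the same; both barriers are in electronic energy in the gas phase. A second exchange of basis set is the next case: from B3LYP-D3(BJ)/def2-SVP to B3LYP-D3(BJ)/def2-TZVP//B3LYP-D3(BJ)/def2-SVP the barrier, counted from the separated molecules, rises by 3.0 kcal/mol; both barriers are in electronic energy in the gas phase. Last comes the case in which functional and basis set are both exchanged: from B3LYP-D3(BJ)/def2-SVP to ωB97X-D/6-311+G(d,p)//B3LYP-D3(BJ)/def2-SVP the barrier, counted from the separated molecules, rises by 6.1 kcal/mol; both barriers are in electronic energy in the gas phase.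

What, then, are the barriers themselves, level by level? Keeping the structures of the saddle point and of the minima on both sides as B3LYP-D3(BJ)/def2-SVP gave them, the barrier in electronic energy above the separated molecules in the gas phase is 3.6 kcal/mol at B3LYP-D3(BJ)/def2-SVP, 3.6 kcal/mol at B3LYP-D3(BJ)/6-31G(d), 6.6 kcal/mol at B3LYP-D3(BJ)/def2-TZVP and 9.7 kcal/mol at ωB97X-D/6-311+G(d,p).

The same question applies to the energy of the whole step, from the separate reactants to the product. What does each level give for it? The calculation gives a -34.1 kcal/mol reaction energy in electronic energy between the separate, relaxed molecules of the two sides at B3LYP-D3(BJ)/def2-SVP in the gas phase. Next comes a -33.0 kcal/mol reaction energy in electronic energy between the separate, relaxed molecules of the two sides at B3LYP-D3(BJ)/6-31G(d)//B3LYP-D3(BJ)/def2-SVP in the gas phase. The third value is a -28.6 kcal/mol reaction energy in electronic energy between the separate, relaxed molecules of the two sides at B3LYP-D3(BJ)/def2-TZVP//B3LYP-D3(BJ)/def2-SVP in the gas phase. The fourth is a -36.3 kcal/mol reaction energy in electronic energy between the separate, relaxed molecules of the two sides at ωB97X-D/6-311+G(d,p)//B3LYP-D3(BJ)/def2-SVP in the gas phase.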